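Let us put the step on the board and look at what sits around the reacting atoms: `C[C:5]1=[CH:9]CCC[C@H:1]1[N:6]=[N+:8]=[N-:7]>>C[C:5]1=[CH:1]CCC[C@@H:9]1[N:7]=[N+:8]=[N-:6]`. The ring is six-membered. On the left, C1 carries one hydrogen and the azide group, attached through N6. Its ring neighbour C5 carries a methyl group and is joined by a double bond to C9, which bears one hydrogen. N8 is the central azide nitrogen with the formal positive charge, and N7 is the terminal nitrogen with the formal negative charge. Comparing the two sides, we see that N7-C9 forms and N6-C1 breaks. C1-C5 rises to a double bond, and C5-C9 drops to a single bond. On the right, the methyl group stays on C5 and the azide group stands on C9.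

The step drawn here, read from left to right, is a [3,3]-sigmatropic shift of an allylic azide (Winstein rearrangement). The two sides of this step are mirror images of one molecule, which a drawing without stereo marks does not show: the step is degenerate.

How high is the saddle point of this step? From where do we count that height? How far does the number move when we change the level, and how far when we surround the molecule with a continuum?

We need a convention before we write any energy on the board. Unless something else is named, an energy here is an electronic energy at ωB97M-V/def2-TZVP on geometries from B3LYP-D3(BJ)/def2-SVP in the gas phase, and a barrier is counted from the reactant at its lowest located minimum. For our saddle point, the calculation has a barrier of 26.9 kcal/mol in electronic energy above the reactant at its lowest located minimum at ωB97M-V/def2-TZVP//B3LYP-D3(BJ)/def2-SVP in the gas phase.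

Now the starting point of the count. One molecule goes in, so there are two partners to separate nowhere in this step. Beside the count we have, we write down a barrier of 26.9 kcal/mol in electronic energy above the minimum at the reactant end of the path at ωB97M-V/def2-TZVP//B3LYP-D3(BJ)/def2-SVP in the gas phase.

Next we keep the geometries and change the level. Side by side, the barrier in electronic energy above the reactant at its lowest located minimum in the gas phase, always with the saddle point and the minima on both sides as optimised at B3LYP-D3(BJ)/def2-SVP, comes to 24.3 kcal/mol at B3LYP-D3(BJ)/def2-SVP, 23.8 kcal/mol at B3LYP/6-31G(d), 27.7 kcal/mol at PBE0-D3(BJ)/def2-SVP, 30.9 kcal/mol at ωB97X-D/def2-SVP and 26.9 kcal/mol at ωB97M-V/def2-TZVP.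

Let us take each shift against the level of the geometries, one line at a time. For the smaller basis, in electronic energy in the gas phase, the change from B3LYP-D3(BJ)/def2-SVP to B3LYP/6-31G(d)//B3LYP-D3(BJ)/def2-SVP moves the barrier, counted from the reactant at its lowest located minimum, by 0.5 kcal/mol, which counts as about the same (this shift includes the effect of dropping the dispersion correction). On the next line, in electronic energy in the gas phase, the change from B3LYP-D3(BJ)/def2-SVP to PBE0-D3(BJ)/def2-SVP//B3LYP-D3(BJ)/def2-SVP raises the barrier, counted from the reactant at its lowest located minimum, by 3.4 kcal/mol. The third line reads across to another functional: in electronic energy in the gas phase, the change from B3LYP-D3(BJ)/def2-SVP to ωB97X-D/def2-SVP//B3LYP-D3(BJ)/def2-SVP raises the barrier, counted from the reactant at its lowest located minimum, by 6.6 kcal/mol.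

The continuum models go on the board last, four entries in all. We start with going from the gas phase to a conductor-like polarizable continuum model of toluene at B3LYP-D3(BJ)/def2-SVP, in electronic energy, lowers the barrier, counted from the reactant at its lowest located minimum, by 1.2 kcal/mol. Beside it we place this entry: going from the gas phase to the SMD (solvation model based on density) continuum model of toluene at B3LYP-D3(BJ)/def2-SVP, in electronic energy, lowers the barrier, counted from the reactant at its lowest located minimum, by 1.5 kcal/mol. The third entry is that going from the gas phase to a conductor-like polarizable continuum model of acetonitrile at B3LYP-D3(BJ)/def2-SVP, in electronic energy, lowers the barrier, counted from the reactant at its lowest located minimum, by 2.4 kcal/mol. The fourth entry is that going from the gas phase to the SMD (solvation model based on density) continuum model of acetonitrile at B3LYP-D3(BJ)/def2-SVP, in electronic energy, lowers the barrier, counted from the reactant at its lowest located minimum, by 2.8 kcal/mol.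

Where does the step lead?

We find a 0.0 kcal/mol reaction energy in electronic energy between the minima at the two ends of the path at B3LYP-D3(BJ)/def2-SVP in the gas phase.

We also have a 0.0 kcal/mol reaction energy in electronic energy between the minima at the two ends of the path at ωB97M-V/def2-TZVP//B3LYP-D3(BJ)/def2-SVP in the gas phase.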